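In `CCC[C:5](=[S:1])[O:4][c:6]1ccccc1>>CCC[C:5]([S:1][c:6]1ccccc1)=[O:4]`, C6-S1 has to be made and C6-O4 has to be broken. The step drawn here, read from left to right, is a 1,3 shift of an aryl group from oxygen to sulfur in O-aryl thiono compounds. Check that against the drawing and trust nothing else. On the left, C5 carries the propyl chain, is double-bonded to S1 and single-bonded to O4, and O4 holds the six-membered ring through C6. On the right, C5 still carries the propyl chain, but it is double-bonded to O4 and single-bonded to S1, and S1 holds the ring through C6. The drawing also asks for a change at C5: O4-C5 rises to a double bond and C5-S1 drops to a single bond. The ring keeps all its atoms, and the chain on C5 is untouched. C6 is the ring atom that changes partners, and O4, C5 and S1 form the bridge it has to cross.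

A drawing, though, gives no distances and no heights. Every claim about C6 needs a length and a bond order beside it, and every claim about the climb needs an energy. Those come from the calculation, and a sceptic asks what its terms are. In all that comes, unless the sentence names something else, read every energy as electronic energy at B3LYP-D3(BJ)/def2-SVP in the gas phase and every barrier as measured from the minimum at the reactant end of the path. For the bonds, the charges are IAO charges and the bond orders are of Wiberg's kind, in the IAO basis.

Start with C6, the atom that is in dispute. How firmly is it held by O4 and by S1 on the climb? 26% into the stretch of the path in which the bonds change, the electronic energy at B3LYP-D3(BJ)/def2-SVP in the gas phase stands at 32.8 kcal/mol above the minimum at the reactant end of the path; C6-S1 is 2.43 Å long (bond order 0.22), C6-O4 is 1.66 Å long (0.73).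

Now the summit. Where does the transition state lie? The transition state lies at 48% of the stretch of the path in which the bonds change. How far have the bond changes come there? Judged by how far the bond changes have come at the transition state, 53% on average (under 40% early, over 60% late), the transition state is central; the per cent of the stretch says where it lies on the way, which is another measure. And what does the climb to it cost? The calculation gives a barrier of 41.6 kcal/mol at B3LYP-D3(BJ)/def2-SVP in the gas phase, in electronic energy, above the minimum at the reactant end of the path. Right beside it stands a barrier of 43.4 kcal/mol at ωB97M-V/def2-TZVP//B3LYP-D3(BJ)/def2-SVP in the gas phase, in electronic energy, above the minimum at the reactant end of the path. The path has a single stage.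

Look again at O4 and S1. Does C6-O4 hold anything on the far side of the barrier, and what has C6-S1 become there? 95% into the stretch of the path in which the bonds change, the electronic energy at B3LYP-D3(BJ)/def2-SVP in the gas phase stands at 15.2 kcal/mol above the minimum at the reactant end of the path; C6-S1 is 1.99 Å long (bond order 0.94), C6-O4 is 2.27 Å long (0.04). From the point at 95% of that stretch the energy has 25.5 kcal/mol yet to fall to the minimum at the product end of the path. For the step as drawn, the calculation finds a -10.3 kcal/mol reaction energy at B3LYP-D3(BJ)/def2-SVP in the gas phase, in electronic energy, between the minima at the two ends of the path.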